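`CCC[C:3]#[N+:7][S-:4].NC(=O)[CH:5]=[CH2:1]`

When the group on C3 changes across four additions that are otherwise drawn alike, which quantity changes along with the barrier, if any does?

A careful answer has to begin with the reaction itself, and the propyl member can stand for the drawing: `CCC[C:3]#[N+:7][S-:4].NC(=O)[CH:5]=[CH2:1]>>CCC[C:3]1=[N:7][S:4][C@H:5](C(N)=O)[CH2:1]1`. The reactant `CCC[C:3]#[N+:7][S-:4]` holds a chain of three atoms, C3, N7 and S4, with a triple bond between C3 and N7, a formal plus on N7 and a formal minus on S4. Its partner in all four members is `[CH2:1]=[CH:5]C(N)=O`. In that molecule the double bond runs between C1, a methylene end, and C5, the carbon that bears the amide group.

What has to happen to these atoms? Two bonds form, C3-C1 and S4-C5, and no bond is drawn as breaking. C1-C5 drops to a single bond. C3-N7, drawn triple in the reactant, is drawn double in the product, and the formal charges are gone. The product `CCC[C:3]1=[N:7][S:4][C@H:5](C(N)=O)[CH2:1]1` is drawn with a five-membered ring. Going round it, one meets C3, N7, S4, C5 and C1 in turn.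

What, then, differs from member to member? Only the group on C3, and that group stands directly on a carbon that takes up a new bond. The amide partner is the same throughout. In `CCC[C:3]#[N+:7][S-:4]` the group is a propyl chain, attached through a methylene. In `COC(=O)C[C:3]#[N+:7][S-:4]` a methylene also stands on C3, and it links C3 to an ester group. In `[S-:4][N+:7]#[C:3]c1ccc(Cl)cc1` C3 bears a ring carbon, and the chlorine sits at the ring position opposite that carbon. In `Fc1ccccc1[C:3]#[N+:7][S-:4]` C3 again bears a ring carbon, and the fluorine sits on the ring atom next to it. As drawn, the four fall into two pairs: two members with a methylene on C3 and two members with a ring on C3.

Two things now have to be known. Does the energy differ within a pair, and does it differ between the pairs? One convention comes ahead of any energy: barriers are counted from the separated molecules; unless something else is named they are given in electronic energy, in the gas phase, at ωB97M-V/def2-TZVP//B3LYP-D3(BJ)/def2-SVP.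

Take the two members with a methylene on C3. In the calculation, the barrier in electronic energy above the separated molecules at ωB97M-V/def2-TZVP//B3LYP-D3(BJ)/def2-SVP in the gas phase for the propyl member, 4.7 kcal/mol, and that for the (methoxycarbonyl)methyl member, 4.1 kcal/mol, are about the same. Now the two members with a ring on C3. Here the computed result is that the barrier in electronic energy above the separated molecules at ωB97M-V/def2-TZVP//B3LYP-D3(BJ)/def2-SVP in the gas phase for the 4-chlorophenyl member, 5.7 kcal/mol, and that for the 2-fluorophenyl member, 5.8 kcal/mol, are about the same. Over all four structures, the calculation leaves a range of 1.7 kcal/mol between the lowest and the highest value of the barrier in electronic energy above the separated molecules at ωB97M-V/def2-TZVP//B3LYP-D3(BJ)/def2-SVP in the gas phase in the series.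

With the barriers in hand, a sceptic asks what else varies from member to member, and takes one quantity at a time.

Now the reaction energies. In the calculation, in rising order of the reaction energy in electronic energy between the separate, relaxed molecules of the two sides at ωB97M-V/def2-TZVP//B3LYP-D3(BJ)/def2-SVP in the gas phase: the (methoxycarbonyl)methyl member, -55.2 kcal/mol; the 4-chlorophenyl member, -54.1 kcal/mol, and the 2-fluorophenyl member, -53.8 kcal/mol, about the same; the propyl member, -52.2 kcal/mol.

Does the reaction energy go along with the barrier here?

Among the four members, in two of the three pairs that differ in both, the lower barrier in electronic energy above the separated molecules at ωB97M-V/def2-TZVP//B3LYP-D3(BJ)/def2-SVP in the gas phase goes with the lower reaction energy between the separate, relaxed molecules of the two sides, in the other one with the higher: the two do not go one way together.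

Next comes the saddle point itself. Two terms need defining for that: by bond order is meant the Wiberg bond order in the IAO basis, by charge the IAO charge, at B3LYP-D3(BJ)/def2-SVP.

Where on the path do the four saddle points lie? By the computed bond orders, the transition state is early in all four members.

That answer covers the four as a group, and it leaves the separate members still to be examined. How long is C3-C1 at the saddle point in each of them? The optimised structures of the two members with a methylene on C3 have C3-C1 measuring 2.18 Å at the transition state of the propyl member and C3-C1 measuring 2.19 Å at the transition state of the (methoxycarbonyl)methyl member. The two members with a ring on C3 have C3-C1 measuring 2.24 Å at the transition state of the 4-chlorophenyl member and C3-C1 measuring 2.22 Å at the transition state of the 2-fluorophenyl member.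

A distance speaks for one bond at a time, and a bond order can be asked of both new bonds. How far have C3-C1 and S4-C5 come in each member? Here the calculation has it that C3-C1 has covered 30% of the way to its product bond order at the transition state of the propyl member, and S4-C5 has covered 22% of the way to its product bond order. The ester-bearing chain comes next: C3-C1 has covered 30% of the way to its product bond order at the transition state of the (methoxycarbonyl)methyl member, and S4-C5 has covered 22% of the way to its product bond order. Turning to the chlorine-bearing ring, C3-C1 has covered 28% of the way to its product bond order at the transition state of the 4-chlorophenyl member, and S4-C5 has covered 21% of the way to its product bond order. For the fluorine-bearing ring, C3-C1 has covered 30% of the way to its product bond order at the transition state of the 2-fluorophenyl member, and S4-C5 has covered 22% of the way to its product bond order.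

One quantity remains to be looked at, the charge on the reacting atoms, and the members are the contrast here. Does the group on C3 reach the two carbons of the amide partner? On C1 and C5 the calculation places a charge of -0.28 e on C1 at the transition state of the propyl member and a charge of -0.19 e on C5. At the other extreme of the drawn change, a ring in place of the chain, it places a charge of -0.28 e on C1 at the transition state of the 2-fluorophenyl member and a charge of -0.19 e on C5.

What about C3, the atom that bears the group? The two members with a methylene there have a charge of 0.13 e on C3 at the transition state of the propyl member and a charge of 0.13 e on C3 at the transition state of the (methoxycarbonyl)methyl member. The two members with a ring there have a charge of 0.12 e on C3 at the transition state of the 4-chlorophenyl member and a charge of 0.12 e on C3 at the transition state of the 2-fluorophenyl member.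

That leaves S4, at the other end of the three-atom chain. The calculation gives the two members with a methylene on C3 a charge of 0.00 e on S4 at the transition state of the propyl member and a charge of 0.02 e on S4 at the transition state of the (methoxycarbonyl)methyl member. For the two members with a ring on C3, the computed values are a charge of 0.04 e on S4 at the transition state of the 4-chlorophenyl member and a charge of 0.06 e on S4 at the transition state of the 2-fluorophenyl member.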